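Chloro member: `C[C:8](=[CH2:6])/[CH:3]=[CH:1]/Cl.C[C:4]#[C:9]C#N>>C[C:8]1=[CH:3][C@@H:1](Cl)[C:4](C)=[C:9](C#N)[CH2:6]1`

Methylthio member: `CS/[CH:1]=[CH:3]/[C:8](C)=[CH2:6].C[C:4]#[C:9]C#N>>CS[C@@H:1]1[CH:3]=[C:8](C)[CH2:6][C:9](C#N)=[C:4]1C`

The two reactions drawn here belong to one class: read from left to right, each is a Diels-Alder reaction with an alkyne as the dienophile.

Same in both the chloro member and the methylthio member: the alkyne, with its triple bond C9-C4, a cyano group on C9 and a methyl group on C4, and the diene skeleton, a chain of four carbons C6, C8, C3, C1 with double bonds C6-C8 and C3-C1 and a methyl group on C8. C6 is a methylene end. In both reactions two bonds form, C6-C9 and C1-C4. C6-C8 drops to a single bond, C3-C1 drops to a single bond, C8-C3 rises to a double bond, and C9-C4 goes from triple to double. The one group that is changed sits on C1: a chlorine atom in the chloro member, a methylthio group, joined through its sulfur, in the methylthio member. C1 is an end of the diene and takes on the new bond to C4, so the changed group stands directly on a reacting atom. Each product is a six-membered ring of C1, C3, C8, C6, C9 and C4 with two double bonds, C8-C3 and C9-C4. C1 and C6 separate them. C1 is now a stereocentre holding the changed group and one hydrogen, C8 and C4 carry the methyl groups, and C9 carries the cyano group.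

A barrier means, for both members, the height above the separated molecules; two barriers that lie 1.0 kcal/mol or less apart count as too close to call; both kinds of energy rest on the geometries computed at B3LYP-D3(BJ)/def2-SVP, and the harmonic frequencies are computed there too; the numbers compared are barriers at B3LYP-D3(BJ)/def2-SVP in the gas phase; a zero-point-corrected energy holds the electronic energy and the zero-point energy of the harmonic vibrations.

The barriers in electronic energy are 17.4 kcal/mol for the chloro member and 16.2 kcal/mol for the methylthio member; between the two lies a gap of 1.2 kcal/mol, the methylthio member being the lower.

In the zero-point-corrected energy one finds a barrier of 18.3 kcal/mol for the chloro member and of 17.1 kcal/mol for the methylthio member, a gap of 1.2 kcal/mol with the methylthio member as the lower.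

With the change of the kind of energy the chloro member's barrier moves by +0.9 kcal/mol and the methylthio member's by +0.9 kcal/mol: taken as the methylthio member's barrier less the chloro member's, the gap is -1.2 kcal/mol before the change and after, the same to the tenth.

Across 215 counted pairs of 239 reactions in this class, a single barrier moves by a median of 1.1 kcal/mol, the gap of a pair by a median of 0.1 kcal/mol, signs left aside; eight of ten gaps stay within 0.2 kcal/mol; of the 138 pairs with a called gap in electronic energy the order is the same in the zero-point-corrected energy for 134, the other way round for none and too close to call for 4; this pair is among those counted.

If a further pair of this class is in question, the gap in the zero-point-corrected energy is estimated as the gap in electronic energy, plus or minus 0.2 kcal/mol in eight cases of ten; the barriers themselves move at least twice as far: 1.1 kcal/mol in the median against 0.1 kcal/mol; these numbers leave aside how near the harmonic treatment comes to the truth.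

This pair's gap moves by 0.0 kcal/mol, within the allowance of 0.2 kcal/mol; and the order stands: the lower barrier is the methylthio member's in electronic energy and in the zero-point-corrected energy.

How often such an estimate holds was counted on some computed cases of the class; for further cases it may hold less often.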